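The forecaster thought first of two events joined in one transition state. I keep that thought aside and read the structures myself.

The reactant is `[H]/[N:6]=[C:3]([CH:10]=C)\[C:7](N)=[C:8](\C)[OH:1]`. The product is `C=[CH:10][C:7](N)([C-:3]=[NH2+:6])[C:8](C)=[O:1]`. I list what must change. C10 is the inner carbon of the vinyl group. In the reactant it is bonded to C3. In the product it is bonded to C7. So C3-C10 breaks and C7-C10 forms. H1 is bonded to O1 in the reactant and to N6 in the product. So O1-H1 breaks and N6-H1 forms. C7-C8 drops to a single bond. C8-O1 rises to a double bond. The reacting atoms form a ring of seven atoms at the saddle point. In the product C3 carries a formal negative charge and N6 a formal positive one.

Now the forecast. The forecaster reasoned that the proton transfer would cost little on its own. It expected the costly part to be the rupture of the bond from C3 to the vinyl carbon, with the vinyl group forced to bridge two carbons. The forecaster judged the product unfavourable, since conjugation would be destroyed and, it mistakenly thought, charges would be separated with nothing to stabilise them; in fact the drawing is one resonance form of a neutral aminocarbene, stabilised by donation from N6 to C3. The forecaster concluded that the transition state would be late. It pictured the old carbon-carbon bond as clearly ruptured there. It thought the proton would have left the oxygen by a good stretch, since the developing carbonyl should push it away. The forecaster reasoned that the bridging ability of the vinyl group should ease the shift, but that this would not make up for the supposed charge separation. From all this it guessed a barrier.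

I turn to the geometry at the saddle point. The calculation gives lengths of 1.71 Å for C7-C10 and 1.70 Å for N6-H1 and 1.63 Å for C3-C10 and 1.02 Å for O1-H1 at the transition state.

Next I ask how far each bond has changed. A convention comes in here: bond orders are Wiberg bond orders in the IAO basis and charges are IAO charges, at B3LYP-D3(BJ)/def2-SVP on the data set's geometries. On the vinyl shift: C7-C10 stands at 60% of its change in bond order at the transition state, and C3-C10 stands at 34% of its change in bond order. On the proton: N6-H1 stands at 20% of its change in bond order, and O1-H1 stands at 19% of its change in bond order. For the whole set, on average the four forming and breaking bonds stand at 33% of their change in bond order. The two bonds of the enol unit come next, and the calculation gives C7-C8 with a bond order of 1.24 and C8-O1 with a bond order of 1.18.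

Now I need energies. The convention: the level is B3LYP-D3/TZVP in the gas phase and the energies are given in electronic energy, unless something else is named; a barrier is counted from the reactant as the data set optimised it on its own. The RGD1 data set gives the energies, at B3LYP-D3/TZVP; ours, on the set's geometries, are the bond orders and charges, at B3LYP-D3(BJ)/def2-SVP; the set assigned the saddle point to this reaction with a trained classifier, and it reports no path followed from it at a DFT level. For the climb the calculation gives a barrier in electronic energy at B3LYP-D3/TZVP in the gas phase (above the reactant as the data set optimised it on its own) that comes to 95.2 kcal/mol. Between the two sides it gives a reaction energy of 25.5 kcal/mol in electronic energy at B3LYP-D3/TZVP in the gas phase (between the molecules of the two sides, each as the data set optimised it on its own). For the way back it gives a reverse barrier of 69.7 kcal/mol in electronic energy at B3LYP-D3/TZVP in the gas phase (above the product as the data set optimised it on its own).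

I go through the items one by one. On the breaking carbon-carbon bond: the blind forecast of 2.05 Å for C3-C10 at the transition state is 0.42 Å longer than the calculated value. On the breaking bond from oxygen to hydrogen: the forecast of 1.30 Å for O1-H1 is 0.28 Å longer than the calculated value. On the position of the saddle point: the blind forecast that the transition state would be late does not hold: this is an early transition state. On the barrier: the blind forecast of 55.0 kcal/mol for the barrier in electronic energy at B3LYP-D3/TZVP in the gas phase (above the reactant as the data set optimised it on its own) lies 40.2 kcal/mol under the calculated value.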